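Start with the groups around the reacting atoms in this reaction: `CC[C:3](=[O:1])/[C:6](F)=[C:9](/C)[O:5][SiH:8](C)C>>CC/[C:3]([O:1][SiH:8](C)C)=[C:6](\F)[C:9](C)=[O:5]`. As drawn, from left to right, this step is a 1,5-shift of a silyl group between the two oxygens of a silyl enol ether of a 1,3-dicarbonyl compound. What do you find on the left? C3 is a ketone carbon: it carries an ethyl group and is double-bonded to O1. Its neighbour C6 bears a fluorine atom and is double-bonded to C9. C9 carries a methyl group and O5, and O5 holds the silyl group. What does that group consist of? Si8 bears two methyl groups and one hydrogen. And the molecule on the right? It is an isomer of the one on the left, a silyl enol ether again, now with C9 as its ketone carbon. Which bonds change between the two? O1-Si8 forms and O5-Si8 breaks, as Si8 passes from O5 to O1. C3-C6 rises to a double bond, and C9-O5 rises to a double bond. O1-C3 drops to a single bond, and C6-C9 drops to a single bond. The level is B3LYP-D3(BJ)/def2-SVP throughout, and the kind of energy is electronic; a solvent model enters by single points alone, on the geometries optimised in the gas phase; a barrier is counted from the reactant at its lowest located minimum. The barrier of this step is 8.8 kcal/mol in a conductor-like polarizable continuum model of acetonitrile, 8.5 kcal/mol in the SMD (solvation model based on density) continuum model of acetonitrile: a change of -0.3 kcal/mol. In the class as counted, 171 steps, this change of model moves the barrier by -0.2 kcal/mol in the median; -0.3 kcal/mol to -0.2 kcal/mol covers eight of ten steps; this step, itself counted, lies at the lower edge of that span. Turning to a further step of this class, the class's rule gives that step's barrier in the SMD model of acetonitrile as the one in the conductor-like model of acetonitrile less 0.2 kcal/mol, the margin being 0.1 kcal/mol, the farthest that the span runs from its median; the margin tells how well the one model's barrier can stand in for the other's, nothing on either model's accuracy. With this step's own numbers the rule reads 8.8 kcal/mol less 0.2 kcal/mol, or 8.6 kcal/mol; computed in the SMD model of acetonitrile, the barrier is 8.5 kcal/mol; the two lie 0.1 kcal/mol apart, inside the margin; the barrier in the conductor-like model of acetonitrile, left as it is, lies 0.3 kcal/mol from the value computed in the SMD model of acetonitrile.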